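`[H]/N=[C:9](/[CH:2]=[C:10](N)N)[CH2:4]N>>N=[C:9]=[CH:2][C:10](N)(N)[CH2:4]N` is the first reaction, and `[H]/N=[C:6]1/CO[CH2:7][O:12]1>>[H]/N=[CH:6]/CO[CH:7]=[O:12]` is the second reaction. Which barrier stands higher in free energy, that of the aminomethyl group shifting along an open chain of four carbons or that of the ring opening in which a hydrogen passes from one ring carbon to another, and how far apart do the two lie?

The first reaction starts from an open-chain molecule of eight heavy atoms, four carbons and four nitrogens, with no ring anywhere. Its carbons run in one unbranched line: C4, C9, C2, C10. C4 is a methylene carbon that carries an amino group. C9 is an imine carbon: it holds a doubly bonded nitrogen with one hydrogen on it, and it has C4 on one side and C2 on the other. C2 carries one hydrogen and is joined by a double bond to C10. C10 carries two amino groups and no hydrogen. The reactant therefore combines an imine with a carbon-carbon double bond whose outer end bears two nitrogens. What changes is the place of the aminomethyl group. C4 leaves C9 and arrives at C10, carrying its amino group and both its hydrogens. The bond C4-C9 breaks and the bond C4-C10 forms. C10-C2 drops to a single bond, and C9-C2 rises to a double bond. In the drawn product C10 has four single bonds: two to amino nitrogens, one to C2 and one to C4. C9 now has no neighbour through a single bond at all: it has a double bond to nitrogen on one side and a double bond to C2 on the other. That cumulated unit is a ketenimine, a group absent at the start. The product is again an open chain, and its four carbons again form an unbranched line, now in the order C9, C2, C10, C4. The reactant as drawn has ten bonds to hydrogen: one on the imine nitrogen, one on C2, two on C4 and six on the three amino groups. Every one of them is still there in the product. At the saddle point the reacting atoms C4, C9, C2 and C10 form a ring of four atoms.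

The second reaction starts from a smaller molecule of six heavy atoms, three carbons, two oxygens and one nitrogen. They include a ring of five atoms: C6, a methylene carbon, an unlabelled oxygen, C7 and O12. C6 sits in the ring and carries, outside it, a doubly bonded nitrogen with one hydrogen, which makes this molecule an imine too. C7 stands between both ring oxygens and carries two hydrogens, one of them H7. O12 links C7 to C6. Here H7 leaves C7 and arrives at C6. The bond C7-H7 breaks and the bond C6-H7 forms. The bond C6-O12 breaks in the same step, and the ring opens. C7-O12 rises to a double bond. The product has no ring. At one end of its chain C6 bears the doubly bonded nitrogen, the former H7 and the methylene carbon. At the other end C7 bears one hydrogen, the doubly bonded O12 and the unlabelled oxygen: a formate ester, a group absent at the start. The methylene carbon and the unlabelled oxygen keep all their bonds. The reactant as drawn has five bonds to hydrogen: one on nitrogen, two on the methylene carbon and two on C7. The product has five as well, one of them the new bond C6-H7. At the saddle point C6, H7, C7 and O12 form a ring of four atoms.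

Side by side, the drawings show a few shared features. Each reactant holds an imine with a hydrogen on its nitrogen, and each saddle point has a ring of four reacting atoms. The differences are just as plain. One reactant is an open chain of carbons hung with nitrogen groups, the other a ring with two oxygens in it. One bond forms and one breaks in the first reaction, while one forms and two break in the second reaction. What travels in the first reaction is a carbon with its amino group; what travels in the second reaction is a lone hydrogen. Seen as a pair, in the second reaction a hydrogen is among the atoms whose bonds form or break, in the first reaction none is; both start from one molecule and end as one; the two are paired because their electronic barriers lie within 5.0 kcal/mol, their heavy atoms within three, they share no molecule and are not of one class.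

All barriers here stand at ωB97M-V/def2-TZVP on geometries from B3LYP-D3(BJ)/def2-SVP in the gas phase; each barrier is counted from the minimum at the reactant end of the path. A frequency calculation at B3LYP-D3(BJ)/def2-SVP gives the zero-point and thermal terms; the temperature is 298.15 K. For the first reaction, in kcal/mol: 83.4 in electronic energy, 78.8 with zero-point energy, 79.2 as an enthalpy, 78.5 as a free energy (harmonic, 1 atm), 78.5 as a free energy (low modes after Grimme, 1 M). From electronic energy to free energy, the second reaction's barrier in kcal/mol reads 83.4 (electronic energy), 77.5 (zero-point energy added), 78.0 (enthalpy), 77.1 (free energy, harmonic, 1 atm), 77.1 (free energy, low modes after Grimme, 1 M). From 1 atm to 1 M neither free-energy barrier moves: in each reaction one species becomes one saddle point. The low modes' treatment after Grimme moves the first reaction's barrier by 0.0 and the second's by 0.0 kcal/mol in the last step, apart from the standard state.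

The two barriers, within 1.0 kcal/mol of each other in electronic energy, lie 1.4 kcal/mol apart in free energy (low modes after Grimme, 1 M), the first reaction's the higher. Zero-point energy gives +1.3, the step to enthalpy -0.1, the step to free energy +0.2 and the last step 0.0 kcal/mol to the first reaction's barrier less the second's: in sum +1.4 kcal/mol, from 0.0 kcal/mol in electronic energy to +1.4 kcal/mol in free energy (low modes after Grimme, 1 M); a plus raises the first reaction's barrier against the second's. The largest of the four parts is that of zero-point energy; that step leads in 74 of every 100 pairs of this kind (a hydrogen at the changing bonds in one reaction alone; both from one molecule to one) drawn as this one is, computed alike, in which one step leads at all. With zero-point energy the second reaction's barrier changes by -5.9 and the first reaction's by -4.6 kcal/mol: the lower step, by 1.3 kcal/mol, is the second reaction's.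

The bond C7-H7 breaks at the ring carbon that stands between both ring oxygens of the drawn reactant. In the calculation, above 2,500 cm-1 the first reaction has ten modes in the reactant and ten at the saddle point, the second five and four; in both the first count equals the number of bonds to hydrogen atoms; the second reaction has one such mode fewer at its saddle point and one bond to hydrogen that breaks, C7-H7; the first reaction has none fewer and none that breaks. Stretches of bonds to hydrogen stand on one side and everything else on the other: of the two zero-point steps the modes above 2,500 cm-1 give 0.0 in the first reaction and -4.2 kcal/mol in the second, 4.2 kcal/mol apart, the lower in the second reaction; all other modes together give -4.6 in the first and -1.7 kcal/mol in the second. With the shift of the aminomethyl group on one hand and the ring opening with its travelling hydrogen on the other, in this pair, as in 79 of 100 of its kind, the lower zero-point step is that of the reaction with a hydrogen among the atoms whose bonds form or break; here every pair of the kind is counted, whichever step leads, and only the two zero-point steps are compared. In the second reaction one stretch of a bond to hydrogen, a mode above 2,500 cm-1, is there in the reactant and not at the saddle point: that of the bond that breaks; its zero-point energy comes off the barrier; of the 4.2 kcal/mol that the modes above 2,500 cm-1 put between the two zero-point steps, all other modes together take back 2.9 kcal/mol.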